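In the imine `C[C:8](C)=[N:4]CC#N`, C8 carries two methyl groups and N4 carries a cyanomethyl group, a methylene joined to a cyano group; in the amine borane `[BH3-:1][NH3+:9]`, B1 carries three hydrogens and a formal negative charge, and N9 carries three hydrogens and a formal positive charge. The reaction as drawn is `[BH3-:1][NH3+:9].C[C:8](C)=[N:4]CC#N>>[BH2:1][NH2:9].C[CH:8](C)[NH:4]CC#N`. As drawn, from left to right, this step is a transfer of two hydrogens from an amine borane to an imine. H1 passes from B1 to C8: B1-H1 breaks and H1-C8 forms. H9 passes from N9 to N4: H9-N9 breaks and H9-N4 forms. C8-N4, drawn double in the imine, drops to a single bond. In `C[CH:8](C)[NH:4]CC#N`, C8 carries the former H1 and the two methyl groups, and N4 carries the former H9 and the cyanomethyl group. The other product, `[BH2:1][NH2:9]`, carries two hydrogens on B1 and two on N9, with no formal charge drawn. As its zero a barrier has the separated molecules; all barriers rest on electronic energies from B3LYP-D3(BJ)/def2-SVP; a solvent model enters by single points alone, on the geometries optimised in the gas phase. This step has a barrier of 2.9 kcal/mol in the gas phase and one of 13.9 kcal/mol in a conductor-like polarizable continuum model of acetonitrile, and the shift is +11.0 kcal/mol. Among the steps counted for the class, 117 in all, the same change of medium shifts the barrier by +9.4 kcal/mol in the median, and by +6.9 kcal/mol to +11.1 kcal/mol in eight of ten; this step belongs to those counted and lies within that span. If a further step of this class is in question, add 9.4 kcal/mol to its barrier in the gas phase to estimate the one in the conductor-like model of acetonitrile; that estimate has a margin of 2.5 kcal/mol (so far does the span reach from its median); no error of a continuum model is in that margin, only the spread of the shift. Worked through for this step, 2.9 kcal/mol plus 9.4 kcal/mol equals 12.3 kcal/mol, beside 13.9 kcal/mol computed in the conductor-like model of acetonitrile, and that leaves 1.6 kcal/mol, inside the margin; had nothing been added, 11.0 kcal/mol would lie between the two. This step's gas-phase barrier is better taken from ωB97M-V/def2-TZVP, which on the same geometries gives 11.1 kcal/mol.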